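The forecaster could see structures and nothing computed: it had the atoms, the bonds that change, the level and the medium, and it had no energy, no length and no bond order. The reaction as drawn runs `CCOC(=O)[C:1]#[N+:6][O-:4].CC(=O)[C:2]#[CH:9]>>CCOC(=O)[c:1]1[n:6][o:4][c:2](C(C)=O)[cH:9]1`. As drawn, from left to right, this step is a 1,3-dipolar cycloaddition of a nitrile oxide to an alkyne. Partner A is `CCOC(=O)[C:1]#[N+:6][O-:4]`, which bears C1, O4 and N6, and partner B is `[CH:9]#[C:2]C(C)=O`, which bears C2 and C9. The ester group sits on C1, and the acetyl group sits on C2, while C9 carries a hydrogen. Two bonds must form, C1-C9 and O4-C2, and they close a five-membered ring. Three things have to be known: how high the climb is, how long the new bonds are at the top, and where on the path that top stands.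

The forecaster reasoned that both partners carried electron-withdrawing groups. Such a pair should give a poorer frontier-orbital match than a mixed pair would. The strongly exothermic closure of the ring should keep the barrier in check. The forecaster judged that these two effects would settle on one figure for the electronic barrier above the separated molecules.

For the geometry, the forecaster mistook the carbon end of the dipole for the more nucleophilic terminus, which in a nitrile oxide is the oxygen. It thought C9 the more electrophilic end of the alkyne, since the acetyl group would withdraw from the triple bond through C2. A C1-C9 distance shorter than the O4-C2 distance was expected at the top of the climb. The forecaster reasoned that a strongly exothermic step with long forming bonds should have an early transition state.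

Now the calculation, beginning with the geometry. How long is the new carbon-carbon contact? The optimised structure has C1-C9 measuring 2.15 Å at the transition state. The forecast of 2.18 Å for C1-C9 is 0.03 Å longer than the calculated value and counts as a hit. And the new carbon-oxygen contact? Here the calculation has O4-C2 measuring 2.55 Å. The forecast of 2.42 Å for O4-C2 is 0.13 Å shorter than the calculated value and counts as a hit. For scale, the finished ring has C1-C9 measuring 1.42 Å at the product end of the path and O4-C2 measuring 1.35 Å.

A distance is a poor gauge of bonding across two different pairs of atoms, and a second scale is needed: the charges are IAO charges and the bond orders are of Wiberg's kind, in the IAO basis, at B3LYP-D3(BJ)/def2-SVP. On that scale the calculation has C1-C9 with a bond order of 0.28 at the transition state and O4-C2 with a bond order of 0.14. The bonds already present in the partners stand at N6-O4 with a bond order of 1.50, C1-N6 with a bond order of 2.06 and C9-C2 with a bond order of 2.59. How much of the change is behind the system at this point? C1-C9 has covered 22% of the way to its product bond order, and O4-C2 has covered 12% of the way to its product bond order. On average the two forming bonds stand at 17% of their change in bond order. The blind forecast that the transition state would be early holds: the saddle point is early. Is there an intermediate to look for? The path has a single stage. As for the sequence, along the path O4-C2 lags behind C1-C9.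

What remains is the energy, and a convention has to be fixed for it: what follows is electronic energy at M06-2X/def2-TZVP on geometries from B3LYP-D3(BJ)/def2-SVP in the gas phase, with each barrier counted from the separated molecules, wherever nothing else is named. Between the two ends of the step lies a -87.1 kcal/mol reaction energy at M06-2X/def2-TZVP//B3LYP-D3(BJ)/def2-SVP in the gas phase, in electronic energy, between the separate, relaxed molecules of the two sides. How does the climb divide between bending the partners and their contact with each other? The 13.4 kcal/mol of electronic energy to distort partner A, the 3.7 kcal/mol of electronic energy to distort partner B and the electronic interaction energy of -12.7 kcal/mol between them add up to the barrier of 4.4 kcal/mol in electronic energy above the separated molecules at B3LYP-D3(BJ)/def2-SVP in the gas phase. What does a surrounding continuum do to that figure? Going from the gas phase to the SMD (solvation model based on density) continuum model of acetonitrile at B3LYP-D3(BJ)/def2-SVP, in electronic energy, raises the barrier, counted from the separated molecules, by 1.9 kcal/mol. And how firmly does any single figure stand when the functional and basis set are changed? On the geometries optimised at B3LYP-D3(BJ)/def2-SVP, the saddle point's and those of the minima on both sides, the barrier in electronic energy above the separated molecules in the gas phase comes to 4.4 kcal/mol at B3LYP-D3(BJ)/def2-SVP, 4.6 kcal/mol at PBE0-D3(BJ)/def2-SVP, 10.5 kcal/mol at ωB97X-D/6-311+G(d,p), 11.8 kcal/mol at ωB97X-D/def2-TZVP and 12.2 kcal/mol at M06-2X/def2-TZVP. The blind forecast of 13.5 kcal/mol for the barrier in electronic energy above the separated molecules at M06-2X/def2-TZVP//B3LYP-D3(BJ)/def2-SVP in the gas phase lies 1.3 kcal/mol over the calculated value and counts as a hit.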